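`[H]/N=[C:6](\[C:1](C)=[CH:7]/C)[NH:4]O`

A: The forecaster thought at once of an intramolecular addition, with the nitrogen N4 expected to attack the alkene carbon C7. The reactant is `[H]/N=[C:6]([NH:4]O)\[C:1](C)=[CH:7]/C` and the product is `[H]/N=C1\[C-](C)[C@H](C)[N@H+]1O`.

B: As drawn, the new bond N4-C7 forms and a ring of four atoms closes through C6 and C1. No hydrogen changes place. The product carries a formal positive charge on N4 and a formal negative charge on C1.

A: The forecaster reasoned that the alkene would be a poor partner for a nucleophile. It thought that the methyl groups on both alkene carbons would make C7 harder to reach.

B: And the geometry of approach?

A: The forecaster argued that conjugation would hold C6, C1 and C7 close to one plane, so that bending N4 toward C7 should cost distortion.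

B: What did it make of the charges?

A: The forecaster reasoned that unscreened charge separation would put the product high above the reactant. It inferred that the transition state should therefore look like the product, with the new bond expected to stand close to its final length. The forecaster concluded that the barrier would exceed that of an ordinary cyclisation.

B: Then to the calculation, geometry before energy. How does the path run?

A: The calculation finds that the path has a single stage, and the saddle point has a single imaginary frequency of 653i cm-1. It gives N4-C7 at 1.89 Å at the transition state, to be set beside N4-C7 at 1.53 Å at the product end of the path.

B: How far along is that bond electronically?

A: A word on definitions: the charges are IAO charges and the bond orders are of Wiberg's kind, in the IAO basis, at B3LYP-D3(BJ)/def2-SVP. The calculation gives N4-C7 with a bond order of 0.54 at the transition state, and N4-C7 stands at 61% of its change in bond order.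

B: And the other ring bonds?

A: There the calculation gives C1-C7 with a bond order of 1.23, C6-C1 with a bond order of 1.28 and N4-C6 with a bond order of 0.88.

B: Do the charges on the two bonding atoms move?

A: For the nitrogen the calculation gives N4 with a charge of -0.19 e at the reactant end of the path and N4 with a charge of -0.05 e at the transition state. For the carbon it gives C7 with a charge of -0.12 e at the reactant end of the path and C7 with a charge of 0.06 e at the transition state.

B: Now the energies. By which convention?

A: For the energies, what follows is electronic energy at ωB97M-V/def2-TZVP on geometries from B3LYP-D3(BJ)/def2-SVP in the gas phase wherever nothing else is named, with each barrier counted from the minimum at the reactant end of the path. The calculation gives a reaction energy of 49.0 kcal/mol in electronic energy between the minima at the two ends of the path at ωB97M-V/def2-TZVP//B3LYP-D3(BJ)/def2-SVP in the gas phase.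

B: How high is the climb?

A: The calculation gives a 66.8 kcal/mol barrier in electronic energy above the minimum at the reactant end of the path at ωB97M-V/def2-TZVP//B3LYP-D3(BJ)/def2-SVP in the gas phase.

B: Then the guesses, one at a time. The place of the saddle point?

A: On that, the blind forecast that the transition state would be late holds: the saddle point is late.

B: The length of the new bond?

A: Here the blind forecast of 1.72 Å for N4-C7 at the transition state came out 0.17 Å too short.

B: And the height?

A: On the height, the blind forecast of 50.0 kcal/mol for the barrier in electronic energy above the minimum at the reactant end of the path at ωB97M-V/def2-TZVP//B3LYP-D3(BJ)/def2-SVP in the gas phase came out 16.8 kcal/mol too low.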